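What can be read off the drawing alone? The reactant `C[c:7]1[n:1]o[c:4](N)[c:9]1C` is a five-membered ring holding an oxygen and the nitrogen N1 side by side. C4 is bonded to that ring oxygen and carries an amino group. C7, the neighbour of N1, carries a methyl group, and C9, which sits between C4 and C7, carries the other methyl group. The product `C[C:7]1=[C:9](C)[C@@:4]2(N)O[N:1]12` keeps every one of these atoms and groups. One bond is new: C4-N1 forms across the ring. C4, N1 and the oxygen then make a three-membered ring, fused along the new bond to a four-membered ring of N1, C7, C9 and C4. In the product C4 has four single bonds, to the amino group, the oxygen, N1 and C9.

What would one guess from this alone? The forecaster reasoned that the delocalized ring would have to be given up without any bond being made in return until C4 and N1 are close. It thought the amino group and the two methyl groups would help only slightly, so the barrier was expected to be very high. The forecaster judged that the product would lie well above the reactant, and it inferred that the transition state should look like the product. With a single bond forming and no rearrangement after it, the path was expected to pass smoothly through its one transition state.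

Before any number can be weighed, its meaning has to be fixed. For the energies, barriers are counted from the minimum at the reactant end of the path; unless something else is named they are given in electronic energy, in the gas phase, at B3LYP-D3(BJ)/def2-SVP. For the bonding, bond orders are Wiberg bond orders in the IAO basis.

Now the path itself. What is the separation of C4 and N1 on the way up, and what does that position cost? The calculation gives a point there: 26% into the stretch of the path in which the bonds change, the electronic energy at B3LYP-D3(BJ)/def2-SVP in the gas phase stands at 78.9 kcal/mol above the minimum at the reactant end of the path; C4-N1 is 1.87 Å long (bond order 0.34).

Where is the top? By the calculation, the transition state lies at 36% of the stretch of the path in which the bonds change. On its position: the blind forecast that the transition state would be late does not hold: judged by how far the bond changes have come, the transition state is central.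

How high is it? The calculation gives a barrier of 79.3 kcal/mol in electronic energy above the minimum at the reactant end of the path at B3LYP-D3(BJ)/def2-SVP in the gas phase. A second functional on the same geometry gives a barrier of 76.2 kcal/mol in electronic energy above the minimum at the reactant end of the path at ωB97M-V/def2-TZVP//B3LYP-D3(BJ)/def2-SVP in the gas phase. On the height: the blind forecast of 58.0 kcal/mol for the barrier in electronic energy above the minimum at the reactant end of the path at B3LYP-D3(BJ)/def2-SVP in the gas phase came out 21.3 kcal/mol too low.

What remains to be checked is the product end, where the new bond and the energy are again the things to look at. According to the calculation, 97% into the stretch of the path in which the bonds change, the electronic energy at B3LYP-D3(BJ)/def2-SVP in the gas phase stands at 70.9 kcal/mol above the minimum at the reactant end of the path; C4-N1 is 1.51 Å long (bond order 0.82).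

Does anything interrupt the passage between these points? On the shape of the path: the blind forecast that the path would run in one stage holds: the path runs in one stage.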